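`Fc1cccc(/[CH:6]=[CH:9]\[CH2:7][O:5][CH:2]=[CH2:8])c1`

Six atoms make up the ring in which the bonds change: C8, C2, O5, C7, C9 and C6, all of them in the open chain of `Fc1cccc(/[CH:6]=[CH:9]\[CH2:7][O:5][CH:2]=[CH2:8])c1`. Along that chain, C8 is the methylene end of a vinyl group and is doubly bonded to C2; C2 carries O5; O5 is tied to the methylene carbon C7; C7 is joined to C9; and C9 is doubly bonded to C6, the carbon that bears the fluorophenyl ring. The two outer atoms of this row, C8 and C6, are the ones that must meet.

Across the reaction C8-C6 forms and O5-C7 breaks. C2-O5 rises to a double bond, C7-C9 rises to a double bond, and C8-C2 and C9-C6 each drop to a single bond. The product has an aldehyde group at C2, and C6 now carries four different groups: a hydrogen, the fluorophenyl ring, the new vinyl group and the methylene carbon C8.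

Both paths share these changes and go by the shape of the six-membered ring at the transition state: the boat path, `Fc1cccc(/[CH:6]=[CH:9]\[CH2:7][O:5][CH:2]=[CH2:8])c1>>Fc1cccc([C@@H:6]([CH2:8][CH:2]=[O:5])[CH:9]=[CH2:7])c1`, and the chair path, `Fc1cccc(/[CH:6]=[CH:9]\[CH2:7][O:5][CH:2]=[CH2:8])c1>>Fc1cccc([C@H:6]([CH2:8][CH:2]=[O:5])[CH:9]=[CH2:7])c1`. As drawn, they end at `[CH2:7]=[CH:9][C@H:6]([CH2:8][CH:2]=[O:5])c1cccc(F)c1` and `[CH2:7]=[CH:9][C@@H:6]([CH2:8][CH:2]=[O:5])c1cccc(F)c1` respectively, which are mirror images; the reactant is achiral, so each path gives both enantiomers, and the configuration drawn at C6 is arbitrary. Three things are open. How far have the forming and the breaking bond come at each transition state? How high does each transition state stand above the reactant? And in what do the two transition states differ?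

Progress is read from bond lengths and bond orders, and the bond orders are of Wiberg's kind, in the IAO basis, at B3LYP-D3(BJ)/def2-SVP. Take the boat path first. Its saddle point shows 2.49 Å for C8-C6 and 2.03 Å for O5-C7 at the boat transition state. Which of these two bonds has come further? At the boat transition state, O5-C7 is further along than C8-C6. The same questions go to the other path. The optimised chair structure has 2.41 Å for C8-C6 and 1.97 Å for O5-C7 at the chair transition state. And which bond has come further here? At the chair transition state, O5-C7 is further along than C8-C6.

Both paths start from `C=COC/C=C\c1cccc(F)c1`, and the next question is the height of each saddle point. Unless something else is named, an energy here is an electronic energy at ωB97M-V/def2-TZVP on geometries from B3LYP-D3(BJ)/def2-SVP in the gas phase, and a barrier is counted from the reactant at its lowest located minimum. For the two saddle points, going from the chair path to the boat path raises the barrier in electronic energy above the reactant at its lowest located minimum at ωB97M-V/def2-TZVP//B3LYP-D3(BJ)/def2-SVP in the gas phase by 4.7 kcal/mol, from 36.0 kcal/mol to 40.7 kcal/mol. With both heights in view, the chair path is favoured over the boat path, of the paths computed.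

What of the two transition states themselves? How far has each come overall? The mean share of their change in bond order that the two forming and breaking bonds have made at the chair transition state, 44%, and that at the boat transition state, 46%, are about the same. Their place along the path comes next, and the transition state is central in both paths. The balance between the changing bonds is a further question, and the synchronicity at the boat transition state, 0.60, is smaller than that at the chair transition state, 0.66. Turning to the two product sides, the reaction energy in electronic energy between the separate, relaxed molecules of the two sides at ωB97M-V/def2-TZVP//B3LYP-D3(BJ)/def2-SVP in the gas phase on the chair path, -15.8 kcal/mol, and that on the boat path, -15.8 kcal/mol, are about the same. Read at the level used for the geometries, the barrier in electronic energy above the reactant at its lowest located minimum at B3LYP-D3(BJ)/def2-SVP in the gas phase on the boat path, 33.9 kcal/mol, is higher than that on the chair path, 30.5 kcal/mol.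

Does the C8-C6 distance at the transition state go along with the barrier here?

In this pair the lower barrier in electronic energy above the reactant at its lowest located minimum at ωB97M-V/def2-TZVP//B3LYP-D3(BJ)/def2-SVP in the gas phase goes with the shorter C8-C6 distance at the transition state.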